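`CC(C)[C:5]1=[CH:6][CH2:2][N:4]=[N:3][C@@H:1]1C>>CC(C)/[C:5]([CH:6]=[CH2:2])=[CH:1]\C.[N:4]#[N:3]`

`COC[C:5]1=[CH:6][CH2:2][N:4]=[N:3][C@H:1]1C>>COC/[C:5]([CH:6]=[CH2:2])=[CH:1]\C.[N:4]#[N:3]`

Read from left to right, both reactions drawn here are of one class: each is a retro-Diels-Alder loss of dinitrogen from a 3,6-dihydropyridazine to a diene.

What stays the same in the isopropyl member and the methoxymethyl member is a six-membered ring, running C1, N3, N4, C2, C6, C5 and back to C1. N3 and N4 share a double bond, and so do C5 and C6. C2 is a ring methylene carbon, and C1 carries one hydrogen and a methyl group. Two bonds break in each reaction, C2-N4 and C1-N3, and no bond forms between atoms that were unbonded. Along the ring, N3-N4 rises to a triple bond, C2-C6 rises to a double bond, C5-C1 rises to a double bond, and C6-C5 drops to a single bond. The one change is the group on C5: the isopropyl member has an isopropyl group there, the methoxymethyl member a methoxymethyl group. Neither breaking bond touches C5. It stands next to C1, an end of the breaking C1-N3 bond, and it is an end of C5-C1 and C6-C5. Each reaction gives two molecules: dinitrogen from N3 and N4, and an open-chain diene with the carbon chain C2, C6, C5, C1, double bonds at C2-C6 and C5-C1, the methyl group on C1 and the varied group on C5.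

Either member's barrier starts from the reactant at its lowest located minimum; all barriers here are electronic energies in the gas phase; two barriers that lie 1.0 kcal/mol or less apart count as too close to call; the geometries come from B3LYP-D3(BJ)/def2-SVP for both levels. The isopropyl member comes to a barrier of 9.5 kcal/mol at B3LYP-D3(BJ)/def2-SVP, the methoxymethyl member to one of 8.4 kcal/mol: the methoxymethyl member has the lower one, by 1.1 kcal/mol. For the isopropyl member the barrier at ωB97M-V/def2-TZVP is 12.5 kcal/mol, for the methoxymethyl member it is 11.9 kcal/mol; with 0.6 kcal/mol between the two, the barriers are too close to call. Between B3LYP-D3(BJ)/def2-SVP and ωB97M-V/def2-TZVP the two barriers move by +3.0 kcal/mol (the isopropyl member) and +3.5 kcal/mol (the methoxymethyl member); taken as the methoxymethyl member's barrier less the isopropyl member's, the gap is -1.1 kcal/mol at B3LYP-D3(BJ)/def2-SVP and -0.6 kcal/mol at ωB97M-V/def2-TZVP, a move of 0.5 kcal/mol. Across 315 counted pairs of 253 reactions in this class, a barrier's move has a median size of 3.4 kcal/mol, a gap's move one of 0.4 kcal/mol, and eight of ten gaps move by no more than 0.8 kcal/mol; the order that is called at B3LYP-D3(BJ)/def2-SVP, in 144 pairs, stands at ωB97M-V/def2-TZVP in 120, is turned round in none and is too close to call in 24; this pair is among those counted. As for a further pair of this class, the gap at ωB97M-V/def2-TZVP is estimated as the gap at B3LYP-D3(BJ)/def2-SVP, plus or minus 0.8 kcal/mol in eight cases of ten; against a gap's 0.4 kcal/mol, a barrier's own median move is 3.4 kcal/mol: twice as much or more; none of these numbers says how accurate either level is. The gap of this pair moves by 0.5 kcal/mol, which lies within the 0.8 kcal/mol of eight in ten; and the order that is called at B3LYP-D3(BJ)/def2-SVP cannot be called at ωB97M-V/def2-TZVP.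

How often such an estimate holds was counted on some computed cases of the class; for further cases it may hold less often.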